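A: Begin with what the forecaster could see. It had the two drawn structures, `C/C=C/C(N)=O` and `C[C@@H]1C=C(N)O1`, the list of bonds that change, the method and the medium. It had no energy, no length and no geometry of the saddle point.

B: And the structures themselves, what do they say?

A: The labelled reaction is `C/[CH:2]=[CH:1]/[C:3](N)=[O:8]>>C[C@H:2]1[O:8][C:3](N)=[CH:1]1`. C2 carries the methyl group and C3 carries the amino group and O8. C2-O8 forms, and this closes a ring of four atoms: C2, C1, C3 and O8. C1-C2 drops to a single bond. C3-C1 rises to a double bond. C3-O8 drops to a single bond.

B: How did the forecaster get from there to a barrier?

A: The forecaster reasoned that the open amide is well stabilised by donation from nitrogen into the carbonyl group. It reasoned that the small ring gives this up and has a poorer conjugation. The step should therefore cost a great deal of energy, and the barrier was expected to be very high.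

B: And the look of the transition state?

A: The forecaster argued that so costly a step should have a saddle point close to the product. It expected the ring to be nearly closed there, with C2 pyramidalising and the methyl group rotating away from its old position. The forming carbon-oxygen contact was expected to be short for a ring closure.

B: Now the calculation. What does the geometry at the saddle point show?

A: The reacting atoms do form the ring of four. The calculation gives C2-O8 measuring 1.93 Å at the transition state, with a single imaginary frequency of 602i cm-1. For the closed ring it gives C2-O8 measuring 1.49 Å at the product end of the path.

B: How far along are the bonds? Say what you mean by bond order.

A: Here by bond order is meant the Wiberg bond order in the IAO basis, by charge the IAO charge, at B3LYP-D3(BJ)/def2-SVP. The calculation gives a bond order of 0.51 for C2-O8 at the transition state, and C2-O8 has made 56% of its change in bond order. Around the ring it finds a bond order of 1.24 for C1-C2, a bond order of 1.39 for C3-C1 and a bond order of 1.28 for C3-O8.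

B: Do they move in sequence?

A: By the calculation, along the path the bonds change in one stage.

B: Does charge build up on the two ends that meet?

A: On carbon the calculation gives -0.07 e on C2 at the reactant end of the path and 0.12 e on C2 at the transition state. On oxygen it gives -0.50 e on O8 at the reactant end of the path and -0.49 e on O8 at the transition state.

B: Then the energies. State the convention.

A: For what follows, the level is ωB97M-V/def2-TZVP//B3LYP-D3(BJ)/def2-SVP in the gas phase and the energies are given in electronic energy, unless something else is named; a barrier is counted from the minimum at the reactant end of the path. The calculation gives a 56.2 kcal/mol barrier in electronic energy above the minimum at the reactant end of the path at ωB97M-V/def2-TZVP//B3LYP-D3(BJ)/def2-SVP in the gas phase.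

B: And across the whole step?

A: It gives a reaction energy of 36.3 kcal/mol in electronic energy between the minima at the two ends of the path at ωB97M-V/def2-TZVP//B3LYP-D3(BJ)/def2-SVP in the gas phase.

B: Take the guesses one at a time. The height?

A: On the height, the blind forecast of 52.0 kcal/mol for the barrier in electronic energy above the minimum at the reactant end of the path at ωB97M-V/def2-TZVP//B3LYP-D3(BJ)/def2-SVP in the gas phase came out 4.2 kcal/mol too low.

B: The new bond?

A: On the distance, the blind forecast of 2.00 Å for C2-O8 at the transition state came out 0.07 Å too long, which counts as a hit.

B: And the place of the saddle point on the path?

A: On that point, the blind forecast that the transition state would be late does not hold: the saddle point is central.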